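A: The forecaster could see the structures, the bonds that change, the level and the medium; it could see no number of the calculation.

B: Show me the step.

A: Here it is: `C[C@H]1[C@H]([N@@H+:3](Cc2ccoc2)[C@@:11](Oc2ccccc2)(OC(C)(C)C)[O-:10])C[C@H]2C[C@@H]1C2(C)C.c1cc[nH:4][c:9](c1)=[O:7]>>c1c(C[N:3]([C@H]2[C@H](C)[C@H]3C([C@@H](C2)C3)(C)C)[C@:11](OC(C)(C)C)(Oc2ccccc2)[OH:10])cco1.c1cc[n:4][c:9]([OH:7])c1`

B: What kind of step is it?

A: The change drawn is a proton relay through 2-pyridone which converts a zwitterionic tetrahedral adduct into the neutral form.

B: Read the drawing for me.

A: In the reactants, C11 carries O10, N3, a phenoxy group and a tert-butoxy group. N3 bears H3 and a formal positive charge, and O10 bears a formal negative charge. In the six-membered ring of the pyridone, N4 bears H4 and C9 is double-bonded to O7. Two bonds form, O10-H4 and H3-O7, and two break, N3-H3 and N4-H4. In the products, the former H4 sits on O10, the former H3 sits on O7, and neither partner carries a formal charge.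

B: What did the forecaster make of that?

A: The forecaster pictured the pyridone as a two-handed shuttle. It reasoned that the charge-separated adduct should be very unstable in the gas phase, and that neutralising it should release a lot of energy. The forecaster expected the alkoxide oxygen O10 to pull H4 strongly away from N4. It judged the ammonium at N3 to be unusually acidic. It expected one concerted but asynchronous event with H4 moving first. The forecaster thought O7 should then become a strong base toward H3.

B: And the barrier?

A: The forecaster argued that the remaining cost should lie mainly in moving H3 and in a slight reorganisation of the ring. It concluded that the strong release of energy should leave little to climb.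

B: What should the transition state look like around H3?

A: The forecaster expected the downhill step to make the transition state early for the transfer of H3. It reasoned that H3 should stay closer to N3 than to O7, with N3-H3 only moderately stretched.

B: Now the calculation.

A: The neural network potential OrbMol v2 yielded both energies and geometries. Values are gas-phase electronic energy, measured from the minimum on the reactant side; at the reactant end the molecules lie together as one complex. The barrier counts from a single conformer and arrangement of the partners, and a lower one may exist.

B: How do the two sides compare in energy?

A: This step has a reaction energy of 4.1 kcal/mol between the minima at either end, with the products still together as one complex. At this level the step between those minima is uphill, so the forecast of a large release of energy did not hold.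

B: How high is the climb?

A: The climb comes out as a barrier that comes to 8.1 kcal/mol. The blind forecast of 3.0 kcal/mol for the barrier lay 5.1 kcal/mol too low.

B: Then the bonds, beginning with H4.

A: GFN2-xTB gave the Wiberg bond orders. For the proton leaving the pyridone, the calculation sets N4-H4 measuring 1.05 Å at the start of the path beside N4-H4 of length 1.58 Å in the transition state. On the oxygen side stands O10-H4 measuring 1.00 Å at the product end, with O10-H4 measuring 1.04 Å at the transition state.

B: What do the bond orders say at that point?

A: The transition state carries a bond order of 0.16 for N4-H4 and a bond order of 0.69 for O10-H4. For H3 it carries a bond order of 0.50 for N3-H3 and a bond order of 0.37 for H3-O7. The two carbon-oxygen bonds show a bond order of 1.06 for C11-O10 and a bond order of 1.30 for O7-C9.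

B: What are the lengths around H3?

A: On the nitrogen side, the optimised structures pair N3-H3 measuring 1.04 Å at the path's reactant end with N3-H3 of length 1.22 Å at the saddle. The guess of 1.18 Å for N3-H3 was 0.04 Å too short.

B: And on the oxygen side?

A: There the calculation pairs H3-O7 measuring 1.00 Å at the path's product end with H3-O7 of length 1.29 Å in the transition structure. For that contact, the guess of 1.36 Å for H3-O7 turned out 0.07 Å too long. The potential was fitted to ωB97M-V in def2-TZVPD. To match DFT on steps of this kind, the energy of the saddle point was lowered by three tenths of a kcal/mol. Zero-point energy is not part of the electronic energies, while a hydrogen moves in this step.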